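Bonds to make in `O=C1CC[N+:4](=[CH2:8])[N-:1]1.CN(C)[CH:5]=[CH2:6]>>CN(C)[C@H:5]1[N:1]2C(=O)CC[N:4]2[CH2:8][CH2:6]1`: C8-C6 and N1-C5, two new ones. C8-N4 drops to a single bond, and C6-C5 drops to a single bond as well.

As drawn, from left to right, this step is a 1,3-dipolar cycloaddition of an azomethine imine to an alkene.

The path taken here runs through the exo transition state.

Reading the partners off the drawing: `[CH2:8]=[N+:4]1CCC(=O)[N-:1]1` is a five-membered ring of a carbonyl carbon, two methylene carbons and two nitrogens bonded to each other. N1 carries the negative charge and is bonded to the carbonyl carbon. N4 carries the positive charge and holds the methylene carbon C8 by a double bond. `[CH2:6]=[CH:5]N(C)C` is the alkene: C6 is its terminal methylene carbon, and C5 carries the dimethylamino group. So C8-C6 joins the two methylene ends, and N1-C5 joins the ring nitrogen to the carbon with the dimethylamino group. In `CN(C)[C@@H:5]1[CH2:6][CH2:8][N:4]2CCC(=O)[N:1]12` the two nitrogens are shared by two five-membered rings. The new ring runs N1, C5, C6, C8, N4 and back to N1, with C6 between C5 and C8.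

Here the level is B3LYP-D3(BJ)/def2-SVP in the gas phase, energies are told in electronic energy and a barrier is measured from the complex of the two partners, save where something else is named. The bond orders are of Wiberg's kind, in the IAO basis.

The atoms to watch are C8 with C6 and N1 with C5. Along the computed path, 2% into the stretch of the path in which the bonds change, the electronic energy at B3LYP-D3(BJ)/def2-SVP in the gas phase stands at 4.9 kcal/mol above the complex of the two partners; C8-C6 is 2.73 Å long (bond order 0.08), N1-C5 is 2.89 Å long (0.03).

Where does the transition state lie on that stretch? The transition state is reached at 29% of the stretch of the path in which the bonds change.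

How high is the climb to it? The calculation gives a 9.5 kcal/mol barrier at B3LYP-D3(BJ)/def2-SVP in the gas phase, in electronic energy, above the complex of the two partners. Alongside stands a 13.0 kcal/mol barrier at ωB97M-V/def2-TZVP//B3LYP-D3(BJ)/def2-SVP in the gas phase, in electronic energy, above the complex of the two partners.

Which of the two new bonds has come further there? At the transition state, N1-C5 is less advanced than C8-C6.

Is that transition state early or late? Early or late is judged here by the bond orders: on average the two forming bonds have come 27% of their way at the transition state (early under 40%, late over 60%), which makes it early; the place on the way, in per cent of the stretch, is a second measure.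

As for the profile, the path runs in one stage.

Do C8-C6 and N1-C5 change together or one after the other? Along the path C8-C6 changes before N1-C5.

Where along the stretch does each bond reach the midpoint of its change? C8-C6 has made half of its change by 34% of the stretch of the path in which the bonds change, and N1-C5 has made half of its change by 72% of that stretch.

Back to C8, C6, N1 and C5 near the far side of the stretch. On that same computed path, 97% into the stretch of the path in which the bonds change, the electronic energy at B3LYP-D3(BJ)/def2-SVP in the gas phase stands at 17.1 kcal/mol below the complex of the two partners; C8-C6 is 1.54 Å long (bond order 0.99), N1-C5 is 1.60 Å long (0.82).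

From the point at 97% of that stretch the energy has 9.8 kcal/mol yet to fall to the minimum at the product end of the path. The step as drawn has a reaction energy of -26.9 kcal/mol at B3LYP-D3(BJ)/def2-SVP in the gas phase, in electronic energy, between the minima at the two ends of the path.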